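A: Start with the drawing, `O=[CH:3][CH:5]1COC1`. A formyl group sits on a ring carbon of an oxetane. C3 is the formyl carbon, bonded to the carbonyl oxygen, to H3 and to C5. C5 is the ring carbon opposite the ether oxygen, bearing H5 and flanked by two methylene groups.

B: And the products?

A: Dihydrogen `[H][H]` and the ketene `O=[C:3]=[C:5]1COC1`. C3-H3 breaks, C5-H5 breaks, and H3-H5 forms. C3-C5 rises to a double bond. The reacting atoms H3, C3, C5 and H5 close a ring of four at the transition state.

B: What would one expect from the structures alone?

A: A forecaster reasoned that bringing two hydrogens side by side across a contracting bond should be costly. It reasoned that the orbitals would be poorly aligned, so the barrier should be very high. It also thought that an exocyclic double bond on the small ring would make the product-like saddle worse off.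

B: And the sequence?

A: The forecaster pictured H5 as the atom that would migrate toward H3. It expected C5-H5 to lengthen first, and it expected H3-H5 to form only near and beyond the saddle. The forecaster argued that the saddle should already look like ketene plus a hydrogen molecule, so it should be late. The forecaster thought that both hydrogen motions would belong to a single continuous stage.

B: Then fix the conventions and walk the path.

A: For the energies, the level is B3LYP-D3(BJ)/def2-SVP in the gas phase and the energies are given in electronic energy, unless something else is named; a barrier is counted from the minimum at the reactant end of the path. For the bonds, by bond order is meant the Wiberg bond order in the IAO basis, by charge the IAO charge.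

B: Where do the two hydrogens stand near the start of the stretch?

A: Look at the gap between them and at the two carbon-hydrogen bonds: at 8% of the stretch of the path in which the bonds change the electronic energy at B3LYP-D3(BJ)/def2-SVP in the gas phase is 35.3 kcal/mol above the minimum at the reactant end of the path, with H3-H5 at 1.78 Å (bond order 0.00), C3-H3 at 1.14 Å (0.87), C5-H5 at 1.22 Å (0.77).

B: Where is the top?

A: In the calculation the transition state lies at 49% of the stretch of the path in which the bonds change. The climb to it comes out as an 82.9 kcal/mol barrier in electronic energy above the minimum at the reactant end of the path at B3LYP-D3(BJ)/def2-SVP in the gas phase. Single points on the same geometries give an 86.4 kcal/mol barrier in electronic energy above the minimum at the reactant end of the path at ωB97M-V/def2-TZVP//B3LYP-D3(BJ)/def2-SVP in the gas phase.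

B: So, on the height?

A: The blind forecast of 87.0 kcal/mol for the barrier in electronic energy above the minimum at the reactant end of the path at B3LYP-D3(BJ)/def2-SVP in the gas phase lies 4.1 kcal/mol over the calculated value.

B: How do the three bonds compare at the saddle?

A: On the two bonds to H5, at the transition state, H3-H5 is less advanced than C5-H5. Between the two breaking bonds, C5-H5 is further along than C3-H3 at the transition state.

B: And their midpoints along the path?

A: The computed bond orders say that C5-H5 reaches half of its change at 36% of the stretch of the path in which the bonds change, and that C3-H3 reaches half of its change at 52% of that stretch. For the new bond, H3-H5 reaches half of its change at 60% of that stretch.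

B: Does that decide the sequence?

A: Concerning the sequence, the blind forecast that C5-H5 would change before H3-H5 along the path has the numbers leaning for it: they put C5-H5 ahead, though not by enough on every measure for a firm call.

B: The position of the saddle, then.

A: As to where it sits, the forecast that the transition state would be late does not hold: judged by how far the bond changes have come, the transition state is central.

B: Any pause on the way?

A: The forecast that the path would run in one stage holds: the path runs in one stage.

B: Finish at the product end. What is left of the carbon-hydrogen contacts, and what does the hydrogen molecule look like?

A: There, at 100% of the stretch of the path in which the bonds change the electronic energy at B3LYP-D3(BJ)/def2-SVP in the gas phase is 53.8 kcal/mol above the minimum at the reactant end of the path, with H3-H5 at 0.76 Å (bond order 0.91), C3-H3 at 2.00 Å (0.05), C5-H5 at 2.21 Å (0.01).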